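`Br[C:4]1=[CH:3][C@H:6]([SiH3:1])[CH:2]=[CH:7]1`

Note to self, reading the ring from the silicon outward. The silyl group sits on C6, which also bears one hydrogen, and C6 is the one saturated carbon of the ring as drawn. Its ring neighbours are C3 and C2, each bearing one hydrogen and each in a double bond: C3 to C4, C2 to C7. The bromine sits on C4, and C4 is bonded to C7 by a single bond. The ring has five members, all carbon, and two double bonds, so this is a cyclopentadiene with a bromine and a silyl group on it.

The step as drawn: `Br[C:4]1=[CH:3][C@H:6]([SiH3:1])[CH:2]=[CH:7]1>>Br[C:4]1=[CH:7][C@@H:2]([SiH3:1])[CH:6]=[CH:3]1`.

Going through the two sides atom by atom: Si1 starts on C6 and ends on C2, so the silyl group has moved to the adjacent ring carbon. The bromine stays on C4, and no hydrogen changes its carbon. Si1-C6 breaks and the new Si1-C2 bond forms. The ring bond joining those two carbons is drawn single on both sides.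

The double bonds are pure bookkeeping from here, with no sequence implied. C2 cannot keep its double bond once it holds silicon, so C2-C7 drops to a single bond. With silicon gone, C6 needs a new bond, so C6-C3 rises to a double bond. C3 cannot hold two double bonds, so C4-C3 drops to a single bond. C7 and C4 each need one further bond, so C7-C4 rises to a double bond.

Now read the product from its silicon: saturated carbon C2, then C7 double-bonded to the bromine carbon, then C3 and C6 closing the ring through the second double bond. That is the reactant's constitution again, and the handedness at the silicon-bearing carbon is opposite, so the product is the mirror image of the reactant.

How high is the saddle point between these two mirror images?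

Energies are electronic, at B3LYP-D3(BJ)/def2-SVP; the barrier is counted from the minimum at the reactant end of the path; each number in a solvent rests on single points at the gas-phase geometries and is set against the gas phase; 0.5 kcal/mol or less counts as about the same. The calculation gives this silyl shift a barrier of 14.4 kcal/mol in the gas phase. The conductor-like model lowers the barrier by 0.5 kcal/mol in acetonitrile and lowers it by 0.2 kcal/mol in toluene: both count as about the same as in the gas phase. SMD lowers the barrier by 0.5 kcal/mol in acetonitrile and lowers it by 0.2 kcal/mol in toluene: both count as about the same as in the gas phase. For each solvent the two continuum models, the conductor-like one and SMD, give barriers within 0.5 kcal/mol of each other. The charges are IAO charges. The labelled atoms are Si1 of the silyl group and the ring carbons C2, C3, C4, C6 and C7, and at them Si1-C6 breaks, the new Si1-C2 bond forms, C6-C3 and C7-C4 rise to double bonds, and C2-C7 and C4-C3 drop to single bonds. Signs aside, the labelled atoms bear about as much charge at the transition state as at the reactant end of the path. Of every 100 steps computed alike whose labelled atoms bear about as much charge, signs aside, at the transition state, acetonitrile in the conductor-like model lowers the barrier in 51, leaves it about the same in 33 and raises it in 16: this step is one of the 33 with about the same barrier; in SMD acetonitrile leaves this step's barrier about the same.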